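Look at the starting molecule as it is drawn, `CC1(C)CC(C)(N)C1(O)O`, or with labels `CC1(N)C[C:6](C)(C)[C:7]1([OH:2])[OH:4]`. It is a cyclobutane: four carbons in a ring and nothing else in it. One ring carbon, C7, carries two hydroxyl groups; a synthetic chemist reads that as a geminal diol, a ketone with water added. The two oxygens are O2 and O4, and Ha is the hydrogen on O2. On one side of C7 is C6, a quaternary carbon with two methyl groups. On the other side is a carbon with a methyl group and an amino group. A methylene group completes the ring between these two carbons.

An atom keeps its label through the whole chain. Among like atoms of a molecule, which one carries a label on is our convention, no finding. From the first structure to the last, by the labels: O4-Ha is there at the end and was not at the start; O2-Ha and C7-O4 were there at the start and are not at the end; C6-Ha forms and breaks again on the way; C6-C7 breaks and forms again on the way.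

What does each of the two steps do to the ring, and what does each cost? Which point of the chain stands highest?

Take the first step. In step 1 C6-Ha forms and C6-C7 and O2-Ha break. That gives `CC(C)CC(C)(N)C(=O)O`, with labels `CC(N)(C[CH:6](C)C)[C:7](=[O:2])[OH:4]`. Nothing is added and nothing is split off here: reactant and product are isomers. Read the drawing of the product and the ring is gone. C6 and C7, neighbours in the ring of the reactant, have no bond between them in the product, and the carbon skeleton is open. C6 holds Ha beside its two methyl groups and is the tertiary carbon of an isobutyl side chain. O2 bears no hydrogen in the product and is drawn double-bonded to C7, while O4 keeps its hydroxyl hydrogen. C7 with O2 and O4 is a carboxylic acid group, and the whole product is an amino acid with a quaternary carbon next to the acid. The amino group, the methyl group beside it and the methylene group are drawn alike on both sides of this step. At the saddle point the reacting atoms C6, C7, O2 and Ha form a ring of four.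

What does this ring opening cost?

A barrier counts from the side before its step, each molecule optimised on its own, and stands, like every energy here, at B3LYP-D3/TZVP in the gas phase; all are electronic energies, without zero-point or thermal corrections. From the RGD1 data set come the energies, at B3LYP-D3/TZVP; from us the bond orders and charges, at B3LYP-D3(BJ)/def2-SVP on its geometries; the set tied each saddle point to its reaction by a trained classifier and reports no path followed from any of them at a DFT level. The data set lists step 1 in the opposite direction: there the side told here as the reactant is listed as the product, and the barrier told here is counted from the data set's own energies of the saddle point and of that side.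

For this ring opening the calculation finds a barrier of 66.1 kcal/mol for step 1. Its two sides give a reaction energy of -24.9 kcal/mol for step 1. The way back has a reverse barrier of 91.1 kcal/mol for step 1.

How does the saddle point look? Its geometry shows C6-C7 at 2.02 Å and O2-Ha at 1.24 Å and C6-Ha at 1.54 Å at the saddle point of step 1. A word on the measures used next: bond orders are Wiberg bond orders in the IAO basis and charges are IAO charges, at B3LYP-D3(BJ)/def2-SVP on the data set's geometries. On that scale the two breaking bonds show a C6-C7 bond order of 0.40 at the saddle point of step 1 and an O2-Ha bond order of 0.35. The other two changing bonds show a C6-Ha bond order of 0.23 and a C7-O2 bond order of 1.13.

Now the second step, with the amino acid `C[CH:6](C)CC(C)(N)[C:7](=[O:2])[OH:4]` as its reactant. In step 2 C6-C7 and O4-Ha form and C6-Ha and C7-O4 break. The products are `CC1(C)CC(C)(N)C1=O` and `O`, with labels `CC1(N)C[C:6](C)(C)[C:7]1=[O:2]` and `[OH2:4]`. One molecule has become two. C6 and C7 are bonded in the organic product. That makes its carbon skeleton a ring of four carbons. C7 keeps its double bond to O2 and bears no hydroxyl group: it is a ketone carbon, and the product is a cyclobutanone. C6 is quaternary, with its two methyl groups, two ring bonds and no hydrogen. O4 and Ha are in the water molecule, bonded to each other. The amino group, its methyl neighbour and the methylene group are again drawn alike on both sides. At the saddle point the reacting atoms C6, C7, O4 and Ha form a ring of four.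

What is the price of closing the ring and splitting off water in one step? This ring closure comes with a barrier of 83.5 kcal/mol for step 2. Its two sides give a reaction energy of 32.2 kcal/mol for step 2. The way back has a reverse barrier of 51.2 kcal/mol for step 2.

The optimised saddle point has C6-C7 at 2.08 Å and O4-Ha at 1.24 Å and C6-Ha at 1.47 Å and C7-O4 at 1.92 Å at the saddle point of step 2. How far has each of the four bonds come there? The two forming bonds show a C6-C7 bond order of 0.33 and an O4-Ha bond order of 0.39. The two breaking bonds show a C6-Ha bond order of 0.32 and a C7-O4 bond order of 0.39.

All sides have now been drawn, and the two steps can be laid end to end.

This chain is our joining of separate entries of the data set: one entry's product is the next entry's reactant, and its energies in the two entries agree within 0.05 kcal/mol. Whether a molecule would take this road is not something that the numbers say.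

On the common scale one finds the product of step 1 lying 24.9 kcal/mol below the starting molecule. On the barriers: step 2 has the largest barrier, 83.5 kcal/mol, which is also the largest rise to any later saddle point: judged by electronic energy, it is the slowest step of this chain. The highest point of this chain, the saddle point of step 1, does not belong to its slowest step: the largest barrier is step 2's. On the balance of the whole road: this chain ends 7.3 kcal/mol above the starting molecule. On the top: the saddle point of step 1, 66.1 kcal/mol above the starting molecule, is the highest point of this chain. On how the second saddle point is placed: step 2's barrier, 83.5 kcal/mol, is counted from the product of step 1, which lies 24.9 kcal/mol below the starting molecule: so the saddle point of step 2 lies 58.6 kcal/mol above the starting molecule.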